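`C[Si:2](C)(C)[C:4](c1cc(F)cc(F)c1)=[O:6]`

Which bonds have to be made and broken at Si2 in `C[Si:2](C)(C)[C:4](c1cc(F)cc(F)c1)=[O:6]>>C[Si:2](C)(C)[O:6][C:4]c1cc(F)cc(F)c1`? As drawn, from left to right, this step is a 1,2-shift of silicon from carbon to oxygen in an acylsilane. Si2-O6 forms and Si2-C4 breaks. C4-O6 drops to a single bond.

What is the molecule on the left? C4 is a carbonyl carbon with three neighbours: O6 by a double bond, Si2 by a single bond, and a carbon of a benzene ring by a single bond. Si2 carries three methyl groups beside C4. The ring bears two fluorine atoms, each meta to the ring carbon bonded to C4, and forms a difluorophenyl group.

How are the reacting atoms placed on that side? Si2 and O6 are both bonded to C4 and have no bond to each other, so the new bond joins two atoms that share a neighbour.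

What is the molecule on the right? O6 bridges Si2 and C4, with a single bond to each. C4 has two neighbours, O6 and the ring carbon, and carries no hydrogen, so it is drawn as a neutral carbene carbon. The four neighbours of Si2 are three methyl groups and O6.

By reaction energy is meant the difference between the reactant and the product, each at its lowest located minimum; the two levels differ in how the energy is computed, not in the structures: the geometries are those of B3LYP-D3(BJ)/def2-SVP; the comparison is of electronic energies in the gas phase. The reaction energy of this step is 25.5 kcal/mol at B3LYP/def2-SVP, 28.3 kcal/mol at B3LYP-D3(BJ)/def2-SVP; the shift is +2.8 kcal/mol. In this class, with 105 steps counted, the shift has its median at +1.8 kcal/mol; +0.9 kcal/mol to +2.8 kcal/mol holds eight of ten; this step, one of those counted, lies at the upper end of that span. As to a further step of the class, add 1.8 kcal/mol to its reaction energy at B3LYP/def2-SVP to estimate the one at B3LYP-D3(BJ)/def2-SVP, usually to within 1.0 kcal/mol, as far as that span reaches from the median; such a margin covers the move from one level to the other and says nothing of the error left at the second. This step by the rule: 25.5 kcal/mol plus 1.8 kcal/mol comes to 27.3 kcal/mol, against 28.3 kcal/mol at B3LYP-D3(BJ)/def2-SVP; the difference, 1.0 kcal/mol, is inside the margin.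

How often such an estimate holds was counted on some computed cases of the class; for further cases it may hold less often.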